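For the step `O=[S:4]1(=O)[CH2:3][CH:8]=[CH:1][C:9](c2cccc(Cl)c2)=[CH:5][CH2:2]1>>O=[S:4]=O.Clc1cccc(/[C:9](=[CH:1]/[CH:8]=[CH2:3])[CH:5]=[CH2:2])c1`, how far along its path from the ring to the two fragments does the saddle point lie, and where does that place this step among the steps of its class?

C3-S4 and C2-S4 are the two bonds that have to break, and no bond between atoms that were apart in the reactant is drawn as forming.

The step drawn here, read from left to right, is a cheletropic loss of sulfur dioxide from a 2,7-dihydrothiepine 1,1-dioxide to a hexa-1,3,5-triene whose middle double bond is cis along the chain.

The reactant `O=[S:4]1(=O)[CH2:3][CH:8]=[CH:1][C:9](c2cccc(Cl)c2)=[CH:5][CH2:2]1` is a seven-membered ring of one sulfur and six carbons. Read by its labels, the ring runs from S4 to C3, C8, C1, C9, C5, C2 and back to S4. S4 carries two oxygens, each drawn with a double bond, and both stay on it: S4 leaves the ring as sulfur dioxide `O=[S:4]=O`. The two carbons that part from S4, C3 and C2, are methylene groups with two hydrogens each. C3 has C8 as its carbon neighbour, and C2 has C5. The ring holds two double bonds, one between C8 and C1 and one between C9 and C5, and the single bond C1-C9 joins them.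

C8, C1 and C5 each carry one hydrogen. The one substituent on the carbon skeleton stands on C9: a phenyl ring with a chlorine in the meta position to its bond to C9. C9 lies two bonds from C2, by way of C5, and three bonds from C3, by way of C8 and C1. The two ends of the breaking pair therefore differ as drawn.

One molecule goes in and two come out. The second product is the open chain `[CH2:3]=[CH:8]/[CH:1]=[C:9](\[CH:5]=[CH2:2])c1cccc(Cl)c1`, which runs C3, C8, C1, C9, C5, C2 and has a methylene group at each end. In it, C3-C8 rises to a double bond, C1-C9 rises to a double bond and C5-C2 rises to a double bond. C8-C1 drops to a single bond, and C9-C5 drops to a single bond. The chlorophenyl group stays on C9, which now belongs to the middle double bond of the chain.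

Counted from the minimum at the reactant end of the path, the energies are electronic, at B3LYP-D3(BJ)/def2-SVP in the gas phase; how far a bond has come is measured by the share made of its change in Wiberg bond order from end to end of the path.

20.1 kcal/mol up to the saddle point, +12.9 kcal/mol from end to end of the path.

The saddle point in numbers: C3-S4 2.25 Å (bond order 0.34) and C2-S4 2.54 Å (bond order 0.19).

The 106 steps of its class, computed alike, have a median of 64% for how far the two breaking bonds have come at the saddle point, and eight of ten lie between 59% and 67%; here it is 66% on the mean: this step lies at the upper edge of that span, within a point of its end.

These steps split at their median reaction energy, +12.3 kcal/mol: the less uphill half has its saddle points at a median of 63%, the other half at 65%: 2 points apart, the less uphill half the less far along, but step by step the tie is weak (a correlation of +0.47 between reaction energy and progress; under +0.50): in this class the two halves do not part clearly; this step is of the more uphill half.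

Taken class by class, 167 classes computed alike: the classes' saddle points lie at a median of 26% in the third with the most downhill median reaction energies (-107.9 kcal/mol to -35.0 kcal/mol), 39% in the middle third, 51% in the third at the uphill end (-7.8 kcal/mol to +38.4 kcal/mol); this step's class, at +12.3 kcal/mol, belongs to the last third; for related steps textbooks know this direction, the more downhill the earlier the saddle point, as the Hammond postulate.

A next step of this step's class has 5 points to allow for around the class's median: eight of ten or more of its steps keep within that. On the same geometries the more reliable ωB97M-V/def2-TZVP gives this step a barrier of 37.3 kcal/mol and a reaction energy of +23.7 kcal/mol. At ωB97M-V/def2-TZVP the median reaction energy for this step's class would be about +22 kcal/mol in place of +12.3 kcal/mol.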